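`CS[C:4](=[S:5])[O:6][c:2]1ccccc1-c1ccc(Br)cc1>>CS[C:4]([S:5][c:2]1ccccc1-c1ccc(Br)cc1)=[O:6]`

`COC(=O)c1cccc[c:2]1[O:6][C:4](SC)=[S:5]>>COC(=O)c1cccc[c:2]1[S:5][C:4](SC)=[O:6]`

One class holds both reactions shown: taken from left to right as drawn, either one is a 1,3 shift of an aryl group from oxygen to sulfur in O-aryl thiono compounds.

A single group separates the two structures: where the 4-bromophenyl member has a 4-bromophenyl ring, the methoxycarbonyl member has a methoxycarbonyl group. On the left-hand side of each reaction stands an oxygen-linked aryl compound, in which O6 joins the ring carbon C2 to C4 and C4 carries S5 by a double bond. On the right-hand side stands a sulfur-linked aryl compound, in which S5 joins C2 to C4 and C4 carries O6 by a double bond. The right-hand side has the C2-S5 bond, which the left-hand side lacks, and C2-O6 is gone. O6-C4 rises to a double bond and C4-S5 drops to a single bond. These changes are the same in both reactions. In the 4-bromophenyl member, the changed group is bonded through a ring carbon of its own to the ring carbon next to C2. In the methoxycarbonyl member, the carbonyl carbon of the group is bonded to that same position. On each side of each reaction the group therefore stands next to C2, which holds O6 on the left and S5 on the right. The group stands on none of C2, C4, O6 and S5. The bromine of the 4-bromophenyl member lies further off, at the far end of the outer ring.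

Both reaction energies are defined alike: the difference between the reactant and the product, each at its lowest located minimum, with the left-hand side subtracted; lower means further towards the negative; at 1.0 kcal/mol or less apart, two reaction energies are too close to call; structures are not part of the comparison: reactants and products are those of B3LYP-D3(BJ)/def2-SVP, and so are the harmonic frequencies; the four reaction energies are computed at B3LYP-D3(BJ)/def2-SVP for the gas phase; zero-point correction means adding, for each molecule, the energy that its harmonic vibrations keep at absolute zero.

The 4-bromophenyl member has a reaction energy of -12.8 kcal/mol in electronic energy, the methoxycarbonyl member one of -10.7 kcal/mol: the 4-bromophenyl member is lower in reaction energy by 2.1 kcal/mol.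

In the zero-point-corrected energy the 4-bromophenyl member shows a reaction energy of -13.3 kcal/mol, the methoxycarbonyl member one of -11.3 kcal/mol; the 4-bromophenyl member's reaction energy is the lower of the two, by 2.0 kcal/mol.

Subtracting the 4-bromophenyl member's reaction energy from the methoxycarbonyl member's gives the energy of a formal exchange: the methoxycarbonyl member's reaction forwards, the 4-bromophenyl member's backwards.

From electronic energy to the zero-point-corrected energy, -0.5 kcal/mol is the shift of the 4-bromophenyl member's reaction energy and -0.6 kcal/mol that of the methoxycarbonyl member's; the difference reads +2.1 kcal/mol in electronic energy and +2.0 kcal/mol in the zero-point-corrected energy and so changes by 0.1 kcal/mol.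

For this class the count runs over 160 pairs, which draw on 145 reactions: a pair's difference changes by a median of 0.1 kcal/mol, against 0.6 kcal/mol for a reaction energy alone, both as sizes; in eight pairs out of ten the change is 0.1 kcal/mol or less; of 60 pairs with a lower member in electronic energy, that member is still the lower in the zero-point-corrected energy in 57, the other one in none, and the call is too close in 3; this pair was itself counted for the class.

If a further pair from the class is to be judged, the difference in electronic energy serves as the estimate in the zero-point-corrected energy, to within 0.1 kcal/mol eight times out of ten; of the 60 ranked pairs the ranking survives in 57; one reaction energy alone shifts by 0.6 kcal/mol in the median, at least double the 0.1 kcal/mol of a difference; what is measured is the change of the kind of energy, not the error of the harmonic treatment.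

For this pair the rule is off by 0.1 kcal/mol, a miss within the 0.1 kcal/mol that covers eight pairs in ten; in electronic energy as in the zero-point-corrected energy, the lower reaction energy belongs to the 4-bromophenyl member.

How often such an estimate holds was counted on some computed cases of the class; for further cases it may hold less often.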